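Let us put the step on the board and read it from left to right: `CCS[B:5](SCC)[CH2:7][C:6](C)=[O:8]>>CCS[B:5](SCC)[O:8][C:6](C)=[CH2:7]`.

Seeing these structures, the forecaster reasoned that O8 would act as a lone-pair donor within reach of a trivalent boron that should be electron-poor. It reasoned that the natural motion would be cyclic, with O8 swinging toward B5 and the bond from B5 to C7 stretching.

Let us check what is drawn. B5 carries two sulfur-bound ethyl groups and the methylene carbon C7, C7 is joined to the ketone carbon C6, and C6 carries a methyl group and the carbonyl oxygen O8. On the right, B5 is bound to O8. So B5-O8 forms and B5-C7 breaks. C7-C6 rises to a double bond and C6-O8 drops to a single bond. As drawn, from left to right, this step is a 1,3-shift of boron from carbon to oxygen in an alpha-boryl ketone.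

The forecaster argued that sulfur would donate into the empty boron orbital less well than oxygen substituents would, and that this boron should stay fairly Lewis acidic. It reasoned that the attack of O8 should therefore be easy. The forecaster judged that the cyclic geometry would still cost something. The forecaster concluded that these two pulls would settle on one figure for the barrier.

The forecaster expected B5-C7 to be stretched beyond its normal length at the transition state. The forecaster expected B5-O8 to be still well longer than its final value there. The forecaster reasoned that both partial bonds would be intermediate and that the motion would be concerted, so the transition state should be central.

We turn to the calculation now and take the questions one at a time. We fix the convention for energies: unless something else is named, an energy here is an electronic energy at ωB97M-V/def2-TZVP on geometries from B3LYP-D3(BJ)/def2-SVP in the gas phase, and a barrier is counted from the minimum at the reactant end of the path. How high is the climb? The calculation gives a barrier in electronic energy above the minimum at the reactant end of the path at ωB97M-V/def2-TZVP//B3LYP-D3(BJ)/def2-SVP in the gas phase that comes to 15.6 kcal/mol. The blind forecast of 17.0 kcal/mol for the barrier in electronic energy above the minimum at the reactant end of the path at ωB97M-V/def2-TZVP//B3LYP-D3(BJ)/def2-SVP in the gas phase was 1.4 kcal/mol too high, which counts as a hit. Across the step we have a reaction energy in electronic energy between the minima at the two ends of the path at ωB97M-V/def2-TZVP//B3LYP-D3(BJ)/def2-SVP in the gas phase that comes to -9.4 kcal/mol.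

Next, the saddle point itself, which carries a single imaginary frequency of 378i cm-1. The path runs in two stages through a single transition state, with no minimum between them. Which bond carries the motion? Of the stretching of the two forming and breaking bonds in the imaginary mode, B5-C7 makes up 86%.

Let us measure the bond to carbon. We begin with B5-C7 at 1.60 Å at the reactant end of the path and go on to B5-C7 at 1.88 Å at the transition state. The forecast of 1.95 Å for B5-C7 was 0.07 Å too long, which counts as a hit.

Now the bond to oxygen on the board. The calculated structures have B5-O8 at 1.36 Å at the product end of the path and B5-O8 at 1.53 Å at the transition state. The forecast of 1.85 Å for B5-O8 was 0.32 Å too long.

We want bond orders next, and charges are IAO charges and bond orders are Wiberg bond orders in the IAO basis, at B3LYP-D3(BJ)/def2-SVP. We write up a bond order of 0.75 for B5-O8 at the transition state and a bond order of 0.55 for B5-C7. Beside them go a bond order of 1.33 for C7-C6 and a bond order of 1.30 for C6-O8.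

How far has each of the two bonds to boron come? B5-O8 has covered 65% of the way to its product bond order, and B5-C7 has covered 43% of the way to its product bond order. On average the two forming and breaking bonds stand at 54% of their change in bond order, with a synchronicity of 0.80 at the transition state. The blind forecast that the transition state would be central holds: the saddle point is central.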